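`CC[C:6]#[N+:3][CH2-:7].C=CC[CH:1]=[CH2:5]`

An ethyl group on C6 and an allyl group on C1 stand next to the reacting atoms in `CC[C:6]#[N+:3][CH2-:7].C=CC[CH:1]=[CH2:5]>>C=CC[C@@H:1]1[CH2:7][N:3]=[C:6](CC)[CH2:5]1`. The step drawn here, read from left to right, is a 1,3-dipolar cycloaddition of a nitrile ylide to an alkene. In the ylide `[CH2-:7][N+:3]#[C:6]CC`, C7 is a methylene end with a formal negative charge, bonded to N3, which has a formal positive charge; N3 is triply bonded to C6, and the ethyl group is the one substituent on C6. The partner `C=CC[CH:1]=[CH2:5]` is a diene with two terminal double bonds separated by one methylene group. Its reacting double bond is C5-C1: C5 is the terminal methylene carbon, and C1 carries one hydrogen. Two bonds form, C6-C5 and C7-C1, and C5-C1 drops to a single bond. The carbon-nitrogen triple bond appears in the product `C=CC[C@@H:1]1[CH2:7][N:3]=[C:6](CC)[CH2:5]1` as a double bond, and both formal charges are gone. The product is a neutral five-membered ring of C1, C7, N3, C6 and C5, and C1 is its one stereocentre, drawn with a defined configuration. One level serves throughout, B3LYP-D3(BJ)/def2-SVP, and the energies are electronic; barriers are heights above the separated molecules; nothing was optimised in a solvent model: the gas-phase geometries are kept, and the energy in such a model is computed on them as they are. The barrier of this step is 3.6 kcal/mol in the gas phase, 5.2 kcal/mol in a conductor-like polarizable continuum model of acetonitrile: the change of medium shifts the barrier by +1.6 kcal/mol. Among the steps counted for the class, 166 in all, a median shift of +1.8 kcal/mol is found, and a span of +0.8 kcal/mol to +2.7 kcal/mol for eight of ten; this step is one of the counted; it lies within that span. Where a further step of this class comes in, add 1.8 kcal/mol to the value in the gas phase, and the result estimates that step's barrier in the conductor-like model of acetonitrile, the margin being 1.0 kcal/mol, the span's greatest distance from the median; the margin is on the shift alone, not on how true the continuum model is; at 1.0 kcal/mol the margin is over half of the median's 1.8 kcal/mol: the rule says which way the barrier shifts rather than how far. Carried out on this step, the rule gives 3.6 kcal/mol plus 1.8 kcal/mol, that is 5.4 kcal/mol, and the calculation in the conductor-like model of acetonitrile has 5.2 kcal/mol, so that 0.2 kcal/mol lies between the two, inside the margin; without the 1.8 kcal/mol of the rule the gap is 1.6 kcal/mol.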